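Question: in the step `[H]/N=[C:5]1/CC(=O)[CH:7]([O:2]C)[O:9]1>>[H]/N=[C:5](/CC(=O)[CH:7]=[O:9])[O:2]C`, which bonds change, between which atoms, and what sits at those atoms?

Answer: C5 carries a doubly bonded nitrogen with its hydrogen, the ring oxygen O9 and a methylene carbon. C7 carries one hydrogen, the methoxy oxygen O2 and the same ring oxygen O9, and is bonded to a ketone carbon. These atoms lie in a five-membered ring of C5, the methylene carbon, the ketone carbon, C7 and O9. In this step, as in every member of its class, a carbon-oxygen bond forms, two carbon-oxygen bonds break and a carbon-oxygen single bond becomes a double bond; the members are steps that start from one molecule, all from two public data sets and recomputed here. For the class it counts which bonds change and which of them share an atom, nothing else in the molecule; no member has more than 10 non-hydrogen atoms.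

The labels name the bonds. C5-O2 forms, joining the methoxy oxygen to the carbon that bears the nitrogen. C5-O9 breaks, and this opens the five-membered ring. C7-O2 breaks, and C7-O9 rises to a double bond. Each of the atoms C5, O2, C7 and O9 stands in two of these four changing bonds. At the saddle point the reacting atoms form a ring of four atoms. New in the product are the methoxy group on C5 and the aldehyde group at C7, with O9 as its oxygen, and the chain is open.

One level throughout, B3LYP-D3(BJ)/def2-SVP, gas phase, geometries and harmonic frequencies included; in this class one molecule passes through the saddle point; each barrier is taken from the minimum at the reactant end of the path. To the electronic barrier is added the change in zero-point energy, the energy that a molecule's vibrations keep even at absolute zero. A correction of -3.1 kcal/mol leads from this step's barrier of 57.6 kcal/mol in electronic energy to 54.5 kcal/mol with zero-point energy. Over 110 counted steps of the class: a median correction of -2.7 kcal/mol, -3.4 kcal/mol to -1.6 kcal/mol for four in five; this step's correction lies inside that range. Taking 2.7 kcal/mol off the electronic barrier of each of these steps gave the one with zero-point energy to within 1.1 kcal/mol in at least four cases in five: the margin to keep. For this step the median correction gives 54.9 kcal/mol, the computed barrier 54.5 kcal/mol: a gap of 0.4 kcal/mol, inside the margin.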